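`C[SiH2:7][CH2:6]/[CH:3]=[CH:4]/c1ccc(F)cc1>>C[SiH2:7][C@H:4](c1ccc(F)cc1)[CH:3]=[CH2:6]`

`C[SiH2:7][CH2:6]/[CH:3]=[CH:4]/[N+](=O)[O-]>>C[SiH2:7][C@@H:4]([N+](=O)[O-])[CH:3]=[CH2:6]`

Read from left to right, both reactions drawn here are of one class: each is a 1,3-silyl shift of an allylsilane.

Same in both: silicon Si7 carries a methyl group and two hydrogens and is bonded to the methylene carbon C6. C6 is bonded to C3, and C3 is double-bonded to C4. Each reactant is an allylsilane with the three-carbon chain C6, C3, C4. Si7-C4 forms and Si7-C6 breaks in the same step. C3-C4 drops to a single bond and C6-C3 rises to a double bond.

The one group changed is the substituent on C4. In the 4-fluorophenyl member, C4 carries a benzene ring through one ring carbon, with fluorine on the ring carbon opposite that attachment. In the nitro member, C4 carries a nitro group through its nitrogen, which has a formal plus charge, with a formal minus charge on one of the two oxygens. Either way the group sits directly on a reacting atom: C4 is the carbon that takes on silicon.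

Products: C4 is now a saturated stereocentre holding Si7, a hydrogen, C3 and the changed group, and C3 and C6 make up a terminal vinyl unit.

The two barriers have one kind of zero: the reactant at its lowest located minimum; the geometries come from B3LYP-D3(BJ)/def2-SVP for both kinds of energy, the harmonic frequencies from the same level; the level B3LYP-D3(BJ)/def2-SVP and the gas phase hold for every barrier here; no lower barrier is named where the two lie within 1.0 kcal/mol; a zero-point-corrected energy holds the electronic energy and the zero-point energy of the harmonic vibrations.

In electronic energy the calculation gives 47.9 kcal/mol for the 4-fluorophenyl member and 42.6 kcal/mol for the nitro member: the two lie 5.3 kcal/mol apart, and the nitro member has the lower barrier.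

In the zero-point-corrected energy one finds a barrier of 46.7 kcal/mol for the 4-fluorophenyl member and of 41.8 kcal/mol for the nitro member; between the two lies a gap of 4.9 kcal/mol, the nitro member being the lower.

With the change of the kind of energy the 4-fluorophenyl member's barrier moves by -1.2 kcal/mol and the nitro member's by -0.8 kcal/mol; taken as the nitro member's barrier less the 4-fluorophenyl member's, the gap is -5.3 kcal/mol in electronic energy and -4.9 kcal/mol in the zero-point-corrected energy, a move of 0.4 kcal/mol.

Among 245 counted pairs that 186 reactions of the class form, the median size of a barrier's move is 1.0 kcal/mol, that of a gap's move 0.1 kcal/mol; 0.2 kcal/mol or less holds for eight of ten gaps; among the 158 pairs with a called gap in electronic energy the order is the same in the zero-point-corrected energy for 152, the other way round for none and too close to call for 6; the count holds this pair too.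

If a further pair of this class is in question, the gap in electronic energy stands for the gap in the zero-point-corrected energy, give or take 0.2 kcal/mol in eight cases of ten; a single barrier is another matter: its median move, 1.0 kcal/mol, is at least twice the gap's, 0.1 kcal/mol; these numbers leave aside how near the harmonic treatment comes to the truth.

This pair's gap moves by 0.4 kcal/mol, beyond the 0.2 kcal/mol that eight of ten keep; the nitro member has the lower barrier in electronic energy and in the zero-point-corrected energy alike: the order holds.

How often such an estimate holds was counted on some computed cases of the class; for further cases it may hold less often.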